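Question: `O[C:3](NC[N:6]([NH2:9])[CH3:8])=[O:5]>>O[C:3](NC[N:6]=[CH2:8])([OH:5])[NH2:9]` Of the three places on the path, is the nitrogen of the terminal amino group of the hydrazine unit most positive at the transition state?

Answer: The reactant `O[C:3](NC[N:6]([NH2:9])[CH3:8])=[O:5]` is a carbamic acid joined through a methylene group to a hydrazine nitrogen that bears a methyl group and an amino group; the product `O[C:3](NC[N:6]=[CH2:8])([OH:5])[NH2:9]` has an imine and a carbon with two hydroxyl groups and an amino group. C3-N9 and O5-H8 form, C8-H8 and N6-N9 break.

In e, and in the order reactant end of the path, transition state, product end, the named atoms bear these IAO charges, at B3LYP-D3(BJ)/def2-SVP: C3 0.58, 0.58, 0.57; O5 -0.53, -0.60, -0.55; H8 0.11, 0.24, 0.35; C8 -0.28, -0.35, -0.11; N6 -0.15, -0.14, -0.26; N9 -0.46, -0.36, -0.56.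

N9 is the amino nitrogen that leaves the hydrazine nitrogen N6 for the carbonyl carbon C3, and at the transition state N9 is more positive than at the reactant end of the path, by 0.10 e, and than at the product end, by 0.20 e. H8 is a hydrogen of the methyl group on N6, passed from C8 to the carbonyl oxygen O5, and on the way to the transition state H8 has become more positive by 0.13 e: the largest such shift among the named atoms.

Once more in the order reactant end of the path, transition state, product end, the bonds that change have these Wiberg orders (IAO basis, at B3LYP-D3(BJ)/def2-SVP): C3-N9 0.00, 0.84, 1.02; O5-H8 0.00, 0.32, 0.84; C8-H8 0.94, 0.56, 0.00; N6-N9 1.02, 0.52, 0.00; C3-O5 1.65, 1.16, 0.94; C8-N6 1.01, 1.27, 1.98.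

The reacting atoms form a ring of six atoms at the transition state, and within that ring, of the bonds that form or break, C3-N9, which forms, has come furthest at the transition state, 82% of its change in bond order, and O5-H8, which forms, least, 37%. The synchronicity at the transition state is 0.81: it is counted only over the bonds that form or break (C3-N9, O5-H8, C8-H8 and N6-N9), not over those that only change their order, and 1 would mean that all of them have gone through the same share of their change in bond order. Added up over the changing bonds that end at one atom, the Wiberg orders at the reactant end of the path, at the transition state and at the product end come to: N9 (C3-N9 and N6-N9): 1.02, 1.36, 1.02, highest at the transition state; H8 (O5-H8 and C8-H8): 0.94, 0.88, 0.84, at the transition state neither lowest nor highest by as much as 0.10. Highest at the transition state, by 0.10 or more against both ends, in 97, neither highest nor lowest by that much in 2, lowest in 1: that is how the sum of the orders of an atom's changing bonds stands in every 100 labelled nitrogen and oxygen atoms, in the steps computed for this set as this one was, that have two or more such bonds and are more positive at the transition state than at either end of the path; N9 is among the 97 with the highest sum at the transition state.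

For this transfer of the amino group and the methyl hydrogen to the carbonyl group the calculation finds a barrier in electronic energy above the minimum at the reactant end of the path at ωB97M-V/def2-TZVP//B3LYP-D3(BJ)/def2-SVP in the gas phase that comes to 79.8 kcal/mol.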